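`[F:5][C:6][F:7].O=[N+]([O-])c1ccc([C:4]#[C:3]c2ccccc2)cc1>>O=[N+]([O-])c1ccc([C:4]2=[C:3](c3ccccc3)[C:6]2([F:5])[F:7])cc1`

`F[C:6][F:5].COC(=O)O[C:4]#[C:3]c1ccccc1>>COC(=O)O[C:4]1=[C:3](c2ccccc2)[C:6]1(F)[F:5]`

Taken from left to right as drawn, each of the two reactions is an addition of a singlet carbene to an alkyne (a cyclopropene forms).

Both reactions share one left-hand partner, the carbene carbon C6 bearing two fluorine atoms, and in both the second partner is an alkyne whose C3 bears a phenyl ring. In the 4-nitrophenyl member, that alkyne carries a 4-nitrophenyl group on C4; in the methoxycarbonyloxy member, C4 carries a methoxycarbonyloxy group, joined through an oxygen atom. Each right-hand side is a single molecule with a three-membered carbon ring. The atoms of that ring are C3, C4 and C6. Two bonds form in each reaction, C6-C4 and C6-C3. C4-C3 is drawn as a triple bond on the left and as a double bond on the right. No bond is gone outright: every atom of the two partners stands in the product. The group changed from one member to the other is the one on C4. On both sides it stands directly on an atom whose bonds change, and on the right that atom belongs to the ring. In the 4-nitrophenyl member, the atom attached to C4 is a carbon of the benzene ring, and the nitro group stands opposite that carbon, further off. In the methoxycarbonyloxy member, the atom attached to C4 is oxygen, and the carbonyl carbon and the methoxy group stand beyond it.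

The reaction energies compared are electronic ones, from the single level B3LYP-D3(BJ)/def2-SVP; both reaction energies are defined alike: the difference between the separate, relaxed molecules of the two sides, with the left-hand side subtracted; the four numbers rest on the structures optimised in the gas phase; lower means more negative or less positive, and a lower member is named only where the two differ by more than 1.0 kcal/mol.

Taken in the gas phase, the reaction energy is -56.6 kcal/mol in the 4-nitrophenyl member's case and -65.9 kcal/mol in the methoxycarbonyloxy member's; the two differ by 9.3 kcal/mol, with the methoxycarbonyloxy member the lower.

The 4-nitrophenyl member has a reaction energy of -56.9 kcal/mol in a conductor-like polarizable continuum model of toluene, the methoxycarbonyloxy member one of -65.3 kcal/mol; the methoxycarbonyloxy member's reaction energy is the lower of the two, by 8.4 kcal/mol.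

On paper, the methoxycarbonyloxy member's reaction forwards and the 4-nitrophenyl member's backwards add up to an exchange, whose energy is the methoxycarbonyloxy member's reaction energy less the 4-nitrophenyl member's.

From the gas phase to the conductor-like model of toluene, -0.3 kcal/mol is the shift of the 4-nitrophenyl member's reaction energy and +0.6 kcal/mol that of the methoxycarbonyloxy member's: the difference goes from -9.3 kcal/mol to -8.4 kcal/mol, a change of 0.9 kcal/mol.

Within the class (249 counted pairs from 147 reactions), by size, reaction energies shift by 0.3 kcal/mol in the median and differences change by 0.2 kcal/mol; eight in ten differences change by no more than 0.4 kcal/mol; for the 101 pairs that can be ranked in the gas phase, the ranking in the conductor-like model of toluene is the same in 82, reversed in none and too close to call in 19; the pairs counted for the class include this pair.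

Given a further pair from this class, the difference in the gas phase is kept as the estimate in the conductor-like model of toluene, with 0.4 kcal/mol either way covering eight cases out of ten; in 82 of the 101 ranked pairs the lower member stays the same; single reaction energies are shifted more, but less than twice as much: 0.3 kcal/mol against 0.2 kcal/mol in the median; the 0.4 kcal/mol reflects how the differences scatter, not how accurate the continuum model is.

This pair's own difference changes by 0.9 kcal/mol between the two settings, outside the rule's 0.4 kcal/mol; in the gas phase as in the conductor-like model of toluene, the lower reaction energy belongs to the methoxycarbonyloxy member.

How often such an estimate holds was counted on some computed cases of the class; for further cases it may hold less often.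

The gas-phase reaction energies are better taken from ωB97M-V/def2-TZVP, which on the same geometries gives -50.9 kcal/mol for the 4-nitrophenyl member and -59.8 kcal/mol for the methoxycarbonyloxy member.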